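`C/[N:6]=[C:3](N)/[C:1](N)=[CH:8]\C`

In a ring of four atoms at the saddle point, N6, C3, C1 and C8, the bonds of this reaction change: `C/[N:6]=[C:3](N)/[C:1](N)=[CH:8]\C>>C[N:6]1[C:3](N)=[C:1](N)[CH:8]1C`. Sorted by what happens to the bonds, this step stands with steps that start from one molecule, from a public data set, recomputed at one level, in which likewise a carbon-nitrogen bond forms, a carbon-carbon single bond becomes a double bond, a carbon-carbon double bond becomes a single bond and a carbon-nitrogen double bond becomes a single bond. For the class it counts which bonds change and which of them share an atom, nothing else in the molecule; no member has more than 9 non-hydrogen atoms. The reactant is an open-chain azadiene in which a double bond joins N6 and C3, a single bond joins C3 and C1, and a double bond joins C1 and C8. N6, the imine nitrogen, bears a methyl group. C3 and C1 each bear an amino group. C8, the carbon end of the chain, bears one hydrogen and a methyl group. N6 and C8 are the two ends of this chain, and the reactant has no bond between them. C8-N6 forms and closes the ring. C1-C8 drops to a single bond, C3-N6 drops to a single bond, and C3-C1 rises to a double bond. The product is an azetine, a four-membered ring of one nitrogen and three carbons. N6 now bears three single bonds, one of them to its methyl group, C8 bears four single bonds, and the amino groups stand on the two carbons of the ring's double bond. The two barriers are taken from the minimum at the reactant end of the path; one level serves throughout, B3LYP-D3(BJ)/def2-SVP in the gas phase, for geometries and harmonic frequencies too; in this class one molecule passes through the saddle point. Vibrations keep half a quantum each even at absolute zero: the zero-point energy; its change on the way to the saddle point goes into the barrier. -1.5 kcal/mol: that is the correction of this step, whose barrier is 51.8 kcal/mol in electronic energy and 50.3 kcal/mol with zero-point energy. The class is counted over 212 steps: their median correction is -1.3 kcal/mol, and four in five of them fall between -2.0 kcal/mol and -0.8 kcal/mol; the step told here lies inside that range. To estimate a further step of this class, take 1.3 kcal/mol off its electronic barrier and expect to be within 0.7 kcal/mol, as for at least four in five counted steps. On this step the rule predicts 50.5 kcal/mol, the calculation finds 50.3 kcal/mol, 0.2 kcal/mol away, inside the margin.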